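`O=C1CC[N+:6](=[CH2:9])[N-:1]1.COC(=O)C[C:3]#[CH:7]>>COC(=O)C[C:3]1=[CH:7][N:1]2C(=O)CC[N:6]2[CH2:9]1`

`O=C1CC[N+:6](=[CH2:9])[N-:1]1.Fc1c(F)c(F)c([C:3]#[CH:7])c(F)c1F>>O=C1CC[N:6]2[CH2:9][C:3](c3c(F)c(F)c(F)c(F)c3F)=[CH:7][N:1]12`

Taken from left to right as drawn, each of the two reactions is a 1,3-dipolar cycloaddition of an azomethine imine to an alkyne.

The single change between the two structures is the group on C3: a (methoxycarbonyl)methyl group in the (methoxycarbonyl)methyl member, a pentafluorophenyl group in the pentafluorophenyl member. On the left-hand side of each reaction stand two molecules. One is the azomethine imine, the same in both members: a five-membered ring of a carbonyl carbon, two methylene carbons, N6 and N1. N6 carries a positive formal charge and a double bond out of the ring to the methylene carbon C9, and N1 carries a negative formal charge. The other molecule is a terminal alkyne, with C3 triple-bonded to C7 and a hydrogen on C7. On the right-hand side stands one molecule, with no formal charges. Two bonds form in both reactions: C9-C3 and N1-C7. No bond breaks outright. C9-N6 is a double bond on the left-hand side and a single bond on the right-hand side, and C3-C7 is a triple bond on the left-hand side and a double bond on the right-hand side. The atoms N1, C7, C3, C9 and N6 make up a new five-membered ring, which shares both nitrogen atoms with the old ring. The changed group stands on C3 on both sides, directly on an atom whose bonds change. In the (methoxycarbonyl)methyl member a methylene carbon is bonded to C3, and the ester group stands one carbon away from C3. In the pentafluorophenyl member a ring carbon is bonded to C3, and the five fluorine atoms stand on the other ring carbons.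

Lower means further towards the negative; at 1.0 kcal/mol or less apart, two reaction energies are too close to call; either member's reaction energy is a difference between the separate, relaxed molecules of the two sides: right-hand side less left-hand side; in the solvent model no structure is relaxed again: reactants and products stand as optimised in the gas phase; the four reaction energies are electronic energies, computed at B3LYP-D3(BJ)/def2-SVP.

The (methoxycarbonyl)methyl member has a reaction energy of -63.0 kcal/mol in the gas phase, the pentafluorophenyl member one of -64.4 kcal/mol: the pentafluorophenyl member is lower in reaction energy by 1.4 kcal/mol.

For the reaction energy in a conductor-like polarizable continuum model of acetonitrile the calculation returns -53.5 kcal/mol for the (methoxycarbonyl)methyl member and -55.5 kcal/mol for the pentafluorophenyl member; the difference comes to 2.0 kcal/mol, and the lower value belongs to the pentafluorophenyl member.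

The difference, the pentafluorophenyl member's reaction energy less the (methoxycarbonyl)methyl member's, is what a formal exchange would cost or give: the pentafluorophenyl member's reaction forwards together with the (methoxycarbonyl)methyl member's backwards.

On going from the gas phase to the conductor-like model of acetonitrile the reaction energy of the (methoxycarbonyl)methyl member shifts by +9.5 kcal/mol, the one of the pentafluorophenyl member by +8.9 kcal/mol: the difference goes from -1.4 kcal/mol to -2.0 kcal/mol, a change of 0.6 kcal/mol.

For 263 counted pairs from 257 reactions of the class, the median shift of a reaction energy is 5.7 kcal/mol in size, the median change of a difference 0.6 kcal/mol; eight in ten differences change by 1.3 kcal/mol or less; of 197 pairs with a lower member in the gas phase, that member is still the lower in the conductor-like model of acetonitrile in 179, the other one in none, and the call is too close in 18; the pairs counted for the class include this pair.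

In the case of one more pair from this class, take the difference in the conductor-like model of acetonitrile to be its value in the gas phase: within 1.3 kcal/mol of that value eight times out of ten; in 179 of the 197 ranked pairs the lower member stays the same; for a single reaction energy the median shift is 5.7 kcal/mol: at least twice a difference's 0.6 kcal/mol; what is measured is the change of medium, not the error of the continuum model.

Carried over unchanged, this pair's difference would be off by 0.6 kcal/mol, within the 1.3 kcal/mol allowed; in the gas phase as in the conductor-like model of acetonitrile, the lower reaction energy belongs to the pentafluorophenyl member.

How often such an estimate holds was counted on some computed cases of the class; for further cases it may hold less often.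

On the same geometries the more reliable ωB97M-V/def2-TZVP gives gas-phase reaction energies of -60.6 kcal/mol for the (methoxycarbonyl)methyl member and -60.8 kcal/mol for the pentafluorophenyl member. By those values the two reaction energies are too close to rank. In acetonitrile, by the same solvent shifts as above, they become -51.1 kcal/mol for the (methoxycarbonyl)methyl member and -51.9 kcal/mol for the pentafluorophenyl member, so there the two reaction energies are too close to rank.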